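This case starts at the reactant end of the path, with the two molecules as drawn: `[CH:7]#[N+:8][CH2-:9].N#CC[C:4]1=[CH:3]CCCC1>>N#CC[C@@:4]12CCCC[C@@H:3]1[CH:7]=[N:8][CH2:9]2`. As drawn, from left to right, this step is a 1,3-dipolar cycloaddition of a nitrile ylide to an alkene. In `[CH:7]#[N+:8][CH2-:9]` three heavy atoms form a chain: C7 carries one hydrogen and is joined to N8 by a triple bond, N8 bears the formal positive charge, and C9, a methylene end, bears the formal negative charge. The partner `N#CC[C:4]1=[CH:3]CCCC1` is a six-membered carbon ring with one double bond and a side chain that ends in a cyano group. C3 and C4 are the two carbons of that double bond; C3 carries one hydrogen, and C4 carries the side chain. As drawn, two bonds form, C7-C3 and C9-C4, and no bond of the side chain takes part. C3-C4 drops to a single bond, and C7-N8 drops from a triple to a double bond. The product `N#CC[C@@:4]12CCCC[C@@H:3]1[CH:7]=[N:8][CH2:9]2` holds a second ring, of five atoms, fused to the six-membered one. In it, C4 is bonded to four carbon atoms, C9 links N8 to C4, and no formal charge remains.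

A drawing leaves two matters open: where the transition state lies on the path, and in what order the new bonds change. For the energies, unless something else is named, barriers are counted from the complex of the two partners and given in electronic energy, in the gas phase, at B3LYP-D3(BJ)/def2-SVP. For the bonds, the bond orders are of Wiberg's kind, in the IAO basis.

Where on the path does the transition state lie? The transition state lies at 33% of the stretch of the path in which the bonds change. The atoms to look at there are C7 and C3, then C9 and C4. 33% of the way along the stretch of the path in which the bonds change, the electronic energy at B3LYP-D3(BJ)/def2-SVP in the gas phase lies 14.2 kcal/mol above the complex of the two partners; C7-C3 measures 2.39 Å (bond order 0.27), C9-C4 measures 2.42 Å (0.25). That place on the path carries a barrier that comes to 14.2 kcal/mol above the complex of the two partners, in electronic energy at B3LYP-D3(BJ)/def2-SVP in the gas phase. Beside that figure stands a barrier that comes to 16.3 kcal/mol above the complex of the two partners, in electronic energy at ωB97M-V/def2-TZVP//B3LYP-D3(BJ)/def2-SVP in the gas phase. How far have the two forming bonds come at the transition state? At the transition state the two forming bonds stand, on average, at 26% of their change in bond order; under 40% counts as early and over 60% as late, so it is early; the per cent of the stretch measures something else, the place on the way.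

Do C7-C3 and C9-C4 change together or one after the other? Along the path C9-C4 and C7-C3 change together. C7-C3 is half changed at 50% of the stretch of the path in which the bonds change, and C9-C4 is half changed at 49% of that stretch. Along the path the bonds change in one stage.

The bonds to read next are again C7-C3 and C9-C4. 75% of the way along the stretch of the path in which the bonds change, the electronic energy at B3LYP-D3(BJ)/def2-SVP in the gas phase lies 15.3 kcal/mol below the complex of the two partners; C7-C3 measures 1.94 Å (bond order 0.80), C9-C4 measures 1.97 Å (0.78). At 75% of that stretch the path is not yet at its end: the energy there lies 46.9 kcal/mol above the minimum at the product end of the path. The step has a reaction energy of -62.2 kcal/mol between the minima at the two ends of the path, in electronic energy at B3LYP-D3(BJ)/def2-SVP in the gas phase. B3LYP-D3(BJ)/def2-SVP puts this step's reaction energy too high: on the same geometries ωB97M-V/def2-TZVP gives -69.9 kcal/mol.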